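Bonds to make in `CC[C:8]#[N+:1][CH2-:4].NC(=O)[CH:9]=[CH2:3]>>CC[C:8]1=[N:1][CH2:4][C@H:9](C(N)=O)[CH2:3]1`: C8-C3 and C4-C9. The step drawn here, read from left to right, is a 1,3-dipolar cycloaddition of a nitrile ylide to an alkene.

Notes to self, left side. The nitrile ylide `[CH2-:4][N+:1]#[C:8]CC` runs C4, N1, C8: C4 is a methylene carbon with the formal minus charge, bonded to N1, which carries the formal plus charge and is triple-bonded to C8. C8 carries an ethyl group and has no hydrogen. The alkene `[CH2:3]=[CH:9]C(N)=O` has C3 as its terminal methylene carbon, double-bonded to C9, and C9 carries one hydrogen and the carboxamide group, whose nitrogen has two hydrogens.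

Right side. The product `CC[C:8]1=[N:1][CH2:4][C@H:9](C(N)=O)[CH2:3]1` is one neutral molecule with a five-membered ring of C8, N1, C4, C9 and C3. C3-C9 drops to a single bond. C8 and N1 are double-bonded here, in place of the triple bond on the left. As drawn, no pair of bonded atoms comes apart outright, and the formal charges on N1 and C4 are gone. C8 now has no hydrogen and three neighbours: the ethyl group, N1 and C3. C9 is drawn as a stereocentre with one definite configuration.

Both levels are run on one set of geometries, from B3LYP-D3(BJ)/def2-SVP; reaction energies are differences between the separate, relaxed molecules of the two sides; electronic energies in the gas phase are used throughout. For this step the calculation gives a reaction energy of -66.2 kcal/mol at B3LYP/def2-SVP and of -72.5 kcal/mol at B3LYP-D3(BJ)/def2-SVP; that is a shift of -6.3 kcal/mol. Over 262 counted steps of this class, the median shift is -7.4 kcal/mol and eight of ten fall between -9.0 kcal/mol and -6.1 kcal/mol; among those counted, this step lies inside that span. As to a further step of the class, the estimate of the reaction energy at B3LYP-D3(BJ)/def2-SVP is the value at B3LYP/def2-SVP less 7.4 kcal/mol, give or take 1.6 kcal/mol (how far that span reaches from its median); it is the shift's spread that the margin measures: how near either level comes to the true value is another matter. This step by the rule: -66.2 kcal/mol less 7.4 kcal/mol comes to -73.6 kcal/mol, against -72.5 kcal/mol at B3LYP-D3(BJ)/def2-SVP, a gap of 1.1 kcal/mol, inside the margin.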